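Which groups sit at the reacting atoms of `c1cc[n:8]cc1.C1C[CH:5]([Cl:3])C1>>c1cc[n+:8]([CH:5]2CCC2)cc1.[Cl-:3]`? N8 is a ring nitrogen with two ring carbons as its neighbours and no other group on it. C5 carries Cl3, one hydrogen and two ring carbons. The first molecule as drawn is a six-membered ring, and the second holds a four-membered ring.

Which bonds change? N8-C5 forms and C5-Cl3 breaks. On the right side N8 bears a positive charge and the chlorine stands alone as an anion, with both rings intact. The step drawn here, read from left to right, is a Menshutkin-type alkylation of an azine at nitrogen by an alkyl halide.

How high should the climb be? The forecaster reasoned that N8 would attack C5 from the back side. It expected chloride to leave in a single concerted step. The forecaster thought that a secondary carbon should slow such an attack. It reasoned that the two ring carbons beside C5 would hinder the approach. The forecaster assumed that a ring with compressed angles would resist the planar arrangement needed at C5. It judged the nitrogen lone pair to be only moderately available. It expected a barrier above that of a primary alkyl chloride with pyridine.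

What should the whole step release? The forecaster reasoned that two neutral molecules would have to become a cation and an anion. It expected stabilisation of the separated ions and a strong new carbon-nitrogen bond. It thought that charge separation with a hard chloride anion would weigh against these gains. It expected the products to end below the reactants.

What does the calculation say about the climb? The level is ωB97M-V/def2-TZVP//B3LYP-D3(BJ)/ma-def2-SVP (with p functions on hydrogen) in a conductor-like polarizable continuum model of acetonitrile and the energies are given in electronic energy, unless something else is named; a barrier is counted from the separated molecules; the geometries were optimised in that medium too. The computed saddle point carries a barrier in electronic energy above the separated molecules at ωB97M-V/def2-TZVP//B3LYP-D3(BJ)/ma-def2-SVP (with p functions on hydrogen) in a conductor-like polarizable continuum model of acetonitrile that comes to 24.6 kcal/mol. The blind forecast of 28.0 kcal/mol for the barrier in electronic energy above the separated molecules at ωB97M-V/def2-TZVP//B3LYP-D3(BJ)/ma-def2-SVP (with p functions on hydrogen) in a conductor-like polarizable continuum model of acetonitrile came out 3.4 kcal/mol too high.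

Is that the only number for this saddle point? The two partners also form a complex at the reactant end of the path. From that minimum the calculation reaches a barrier in electronic energy above the complex of the two partners at ωB97M-V/def2-TZVP//B3LYP-D3(BJ)/ma-def2-SVP (with p functions on hydrogen) in a conductor-like polarizable continuum model of acetonitrile that comes to 26.5 kcal/mol. Now the distance between the two starting points, taken at the level of the geometries. Counted from the complex of the two partners the barrier in electronic energy at B3LYP-D3(BJ)/ma-def2-SVP (with p functions on hydrogen) in a conductor-like polarizable continuum model of acetonitrile is 2.4 kcal/mol higher than counted from the separated molecules. One caution: in a basis of this size each partner borrows the other's basis functions once the two are close, which lowers the complex and the transition state by a few kcal/mol against the separated molecules (basis-set superposition).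

What happens when the structures stay fixed and only the method changes? The barrier in electronic energy above the separated molecules in a conductor-like polarizable continuum model of acetonitrile, always with the saddle point and the minima on both sides as optimised at B3LYP-D3(BJ)/ma-def2-SVP (with p functions on hydrogen), comes to 16.8 kcal/mol at B3LYP-D3(BJ)/ma-def2-SVP (with p functions on hydrogen), 20.1 kcal/mol at B3LYP-D3(BJ)/def2-TZVP, 26.2 kcal/mol at M06-2X/def2-TZVP, 25.1 kcal/mol at ωB97X-D/def2-TZVP and 24.6 kcal/mol at ωB97M-V/def2-TZVP.

Where does the step lead? The path has a -24.0 kcal/mol reaction energy in electronic energy between the minima at the two ends of the path at B3LYP-D3(BJ)/ma-def2-SVP (with p functions on hydrogen) in a conductor-like polarizable continuum model of acetonitrile. It also has a -16.1 kcal/mol reaction energy in electronic energy between the minima at the two ends of the path at ωB97M-V/def2-TZVP//B3LYP-D3(BJ)/ma-def2-SVP (with p functions on hydrogen) in a conductor-like polarizable continuum model of acetonitrile. The step finally has a -11.4 kcal/mol reaction energy in electronic energy between the separate, relaxed molecules of the two sides at ωB97M-V/def2-TZVP//B3LYP-D3(BJ)/ma-def2-SVP (with p functions on hydrogen) in a conductor-like polarizable continuum model of acetonitrile. The blind forecast of -4.0 kcal/mol for the reaction energy in electronic energy between the separate, relaxed molecules of the two sides at ωB97M-V/def2-TZVP//B3LYP-D3(BJ)/ma-def2-SVP (with p functions on hydrogen) in a conductor-like polarizable continuum model of acetonitrile came out 7.4 kcal/mol too high.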